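`COC(=O)C[n:1]1[n:3][c:5](-c2ccccc2)[o:6][c:4]1=O`

Reading the drawing for my own notes: N1 carries a methylene group that leads on to a methyl ester, C5 carries a phenyl ring, and C4 carries a carbonyl oxygen: `COC(=O)C[n:1]1[n:3][c:5](-c2ccccc2)[o:6][c:4]1=O>>COC(=O)C[N-:1][N+:3]#[C:5]c1ccccc1.O=[C:4]=[O:6]`. As drawn, from left to right, this step is a loss of carbon dioxide from a 1,3,4-oxadiazol-2(3H)-one to a nitrile imine.

The reactant `COC(=O)C[n:1]1[n:3][c:5](-c2ccccc2)[o:6][c:4]1=O` holds a five-membered ring. Going round it: N1, N3, C5, O6, C4, and back to N1. The two nitrogens are neighbours. N1 is the substituted one, with the ester arm on it, and N3 has nothing outside the ring, just its two ring neighbours. C5 is bonded to N3, to O6 and to the phenyl ring. O6 is the one ring oxygen, sitting between C5 and C4. C4 is bonded to O6, to N1 and to its carbonyl oxygen. No atom of the reactant has a formal charge.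

Two bonds break, both of them ring bonds: C5-O6 and N1-C4. They are the two ring bonds on either side of C4-O6, so O6 goes off with C4 and the carbonyl oxygen as a unit of three atoms. C4-O6 rises to a double bond, and that gives `O=[C:4]=[O:6]`, with C4 now double-bonded to both oxygens. What stays behind is the open chain `COC(=O)C[N-:1][N+:3]#[C:5]c1ccccc1`: C5-N3 is now a triple bond, C5 bears the phenyl ring, N3 bears a formal positive charge, and N1 bears a formal negative charge and the methylene group. The ester group and the phenyl ring keep all their bonds.

Counted from the reactant at its lowest located minimum: electronic energies, gas phase, geometries from B3LYP-D3(BJ)/def2-SVP throughout. -0.2 kcal/mol: by so much this step's barrier moves from B3LYP/def2-SVP, 53.0 kcal/mol, to B3LYP-D3(BJ)/def2-SVP, 52.8 kcal/mol. In its class, 35 steps computed alike, the same change comes to +0.1 kcal/mol in the median and to between -0.1 kcal/mol and +0.2 kcal/mol in eight of ten: this step lies under the lower end of that span. A small median move, +0.1 kcal/mol: on a next step of this class computed alike allow for 0.2 kcal/mol around the barrier at B3LYP/def2-SVP with the median added: so near the sum came to the barrier at B3LYP-D3(BJ)/def2-SVP in eight of ten or more of these steps. For this step the sum did not come within the allowance: 53.1 kcal/mol, 0.3 kcal/mol from its barrier at B3LYP-D3(BJ)/def2-SVP.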